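`CC(=O)c1ccc([C@H:5]2[CH:9]=[C:2](C(F)(F)F)[O:8]2)cc1>>CC(=O)c1ccc(/[CH:5]=[CH:9]/[C:2](C(F)(F)F)=[O:8])cc1`

`C[Si](C)(C)[C@H:5]1[CH:9]=[C:2](C(F)(F)F)[O:8]1>>C[Si](C)(C)/[CH:5]=[CH:9]/[C:2](C(F)(F)F)=[O:8]`

Each of the two reactions drawn here, read from left to right, is a four-electron ring opening of a 2H-oxete.

Same in both: the reactant holds a four-membered ring of one oxygen and three carbons, with one carbon-carbon double bond in it. Going round the ring, O8 is bonded to C2, C2 to C9 by the double bond, C9 to C5, and C5 back to O8. A trifluoromethyl group sits on C2 and a hydrogen on C9. C5 is the saturated ring carbon, a stereocentre carrying one hydrogen and the group that varies.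

For the 4-acetylphenyl member and the trimethylsilyl member alike, O8-C5 breaks, and this opens the ring. O8-C2 rises to a double bond, C9-C5 rises to a double bond, and C2-C9 drops to a single bond.

The one change between the members is the group on C5, itself an end of the bond that breaks. In the 4-acetylphenyl member, C5 carries a benzene ring through one ring carbon, with an acetyl group para to that link; the acetyl carbonyl is drawn unchanged on both sides. In the trimethylsilyl member, C5 carries a silicon atom bearing three methyl groups.

Both products are open-chain trifluoromethyl ketones. C2 is the carbonyl carbon, bonded to O8, and C9-C5 is a trans double bond with the varied group on C5. The stereocentre at C5 is gone.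

For either member a barrier is the height above the reactant at its lowest located minimum; at 1.0 kcal/mol or less a gap counts as too close to call; the numbers compared are barriers at B3LYP-D3(BJ)/def2-SVP in the gas phase; both kinds of energy rest on the geometries computed at B3LYP-D3(BJ)/def2-SVP, and the harmonic frequencies are computed there too; a free energy here means 298.15 K and an ideal gas at 1 atm for every molecule.

In electronic energy the barrier is 16.3 kcal/mol for the 4-acetylphenyl member and 25.5 kcal/mol for the trimethylsilyl member; the 4-acetylphenyl member's is the lower by 9.2 kcal/mol.

The barriers in free energy are 15.2 kcal/mol for the 4-acetylphenyl member and 22.9 kcal/mol for the trimethylsilyl member; between the two lies a gap of 7.7 kcal/mol, the 4-acetylphenyl member being the lower.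

With the change of the kind of energy the 4-acetylphenyl member's barrier moves by -1.1 kcal/mol and the trimethylsilyl member's by -2.6 kcal/mol; taken as the trimethylsilyl member's barrier less the 4-acetylphenyl member's, the gap is +9.2 kcal/mol in electronic energy and +7.7 kcal/mol in free energy, a move of 1.5 kcal/mol.

With 368 pairs of 264 reactions of this class counted, by size, the median move is 1.9 kcal/mol for a barrier and 0.4 kcal/mol for a gap, and eight gaps of ten move by 1.0 kcal/mol or less; among the 296 pairs with a called gap in electronic energy the order is the same in free energy for 282, the other way round for none and too close to call for 14; the count holds this pair too.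

If a further pair of this class is in question, take the gap in electronic energy as the estimate of the gap in free energy, usually to within 1.0 kcal/mol; a single barrier is another matter: its median move, 1.9 kcal/mol, is at least twice the gap's, 0.4 kcal/mol; these numbers leave aside how near the harmonic treatment comes to the truth.

This pair's gap moves by 1.5 kcal/mol, beyond the 1.0 kcal/mol that eight of ten keep; the pair's order holds: the 4-acetylphenyl member has the lower barrier in electronic energy and in free energy.

How often such an estimate holds was counted on some computed cases of the class; for further cases it may hold less often.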